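`C/[N+:2]([CH2-:4])=[CH:5]\C.CO[C:3]#[C:6]C>>CO[C:3]1=[C:6](C)[CH2:4][N:2](C)[C@H:5]1C`

`C/[N+:2]([CH2-:4])=[CH:5]\C.C[C:6]#[C:3]CO>>C[N:2]1[CH2:4][C:6](C)=[C:3](CO)[C@H:5]1C`

The two reactions shown share their class: either one, taken from left to right as drawn, is a 1,3-dipolar cycloaddition of an azomethine ylide to an alkyne.

One group separates the two reactions: the methoxy member has a methoxy group on C3, and the hydroxymethyl member has a hydroxymethyl group there. The left-hand side of each holds two molecules. One, the azomethine ylide, is common to both members: N2 bears a methyl group and a positive formal charge, C4 is a methylene end with a negative formal charge, and C5, joined to N2 by a double bond, bears a methyl group. The other is an alkyne with the triple bond C3-C6, a methyl group on C6 and the varied group on C3. The right-hand side of each holds one molecule, a five-membered ring of N2, C4, C6, C3 and C5, with no formal charges. It has two bonds that the left-hand side lacks, C5-C3 and C4-C6. C5-N2 drops to a single bond, and C3-C6 drops to a double bond. On both sides the varied group stands on C3, an atom whose bonds change. In the methoxy member its oxygen is bonded to C3; in the hydroxymethyl member its carbon is bonded to C3, and its oxygen stands one atom further off.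

Right-hand side less left-hand side, taken between the separate, relaxed molecules of the two sides: that is either member's reaction energy; structures are not part of the comparison: reactants and products are the gas-phase ones in both media; reaction energies are ranked with their signs, the more negative being the lower, and not ranked at 1.0 kcal/mol or less apart; only the medium changes; the reaction energies stay electronic and at B3LYP-D3(BJ)/def2-SVP.

In the gas phase the reaction energy of the methoxy member is -94.6 kcal/mol and that of the hydroxymethyl member -89.0 kcal/mol: a difference of 5.6 kcal/mol, and the methoxy member lies lower.

In a conductor-like polarizable continuum model of toluene the methoxy member shows a reaction energy of -92.8 kcal/mol, the hydroxymethyl member one of -87.1 kcal/mol, so that the methoxy member lies 5.7 kcal/mol lower.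

Run the hydroxymethyl member's reaction forwards and the methoxy member's backwards, on paper: the energy of that exchange is the hydroxymethyl member's reaction energy less the methoxy member's.

The shifts from the gas phase to the conductor-like model of toluene are +1.8 kcal/mol (the methoxy member) and +1.9 kcal/mol (the hydroxymethyl member); with its sign, the difference is +5.6 kcal/mol before and +5.7 kcal/mol after the change, 0.1 kcal/mol apart.

The count for this class covers 545 pairs built from 374 reactions: 0.4 kcal/mol is the median size of a difference's change, 2.3 kcal/mol that of a reaction energy's shift; in eight pairs out of ten the change is 0.8 kcal/mol or less; a lower member can be named in the gas phase in 468 pairs: in the conductor-like model of toluene the same member is lower in 462, the other in none, and the call is too close in 6; this pair is part of that count.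

If a further pair from the class is to be judged, the difference in the gas phase serves as the estimate in the conductor-like model of toluene, to within 0.8 kcal/mol eight times out of ten; the lower member stays the lower in 462 of 468 pairs that can be ranked; one reaction energy alone shifts by 2.3 kcal/mol in the median, at least double the 0.4 kcal/mol of a difference; the counts compare one setting with the other and give no verdict on the continuum model.

The rule, applied to this pair, misses by 0.1 kcal/mol, within the 0.8 kcal/mol allowed; the ranking is the same both times: the methoxy member lies lower in the gas phase and in the conductor-like model of toluene.

How often such an estimate holds was counted on some computed cases of the class; for further cases it may hold less often.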